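On seeing `CC[C:8]#[N+:3][CH2-:1].C[C:4]#[C:5]c1ccc(F)cc1>>CC[C:8]1=[N:3][CH2:1][C:4](C)=[C:5]1c1ccc(F)cc1`, the forecaster thought that the terminal methylene carbon C1 should be the most nucleophilic atom of the dipole, probably mistakenly, since in a nitrile ylide that is usually the nitrile carbon, here C8. The step drawn here, read from left to right, is a 1,3-dipolar cycloaddition of a nitrile ylide to an alkyne. Partner A is `[CH2-:1][N+:3]#[C:8]CC`, which bears C1, N3 and C8, and partner B is `C[C:4]#[C:5]c1ccc(F)cc1`, which bears C4 and C5. In partner A, N3 stands between C1 and C8, and C8 carries the ethyl group. In partner B, C4 carries the methyl group and C5 the para-fluorophenyl ring. Two bonds form, C1-C4 and C8-C5. The product contains a five-membered ring, and in it a double bond joins C4 and C5 and another joins N3 and C8, each in place of a triple bond.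

The forecaster reasoned that partner B was activated by no acceptor group. It argued that the aryl ring on C5 would be the only substituent able to stabilise developing charge or radical character. The forecaster concluded that C1 should make the first contact at C4, and that the emerging electron density would be left at C5 beside the ring. C1-C4 was therefore expected to stand well ahead of C8-C5 at the transition state. The forecaster assumed that C8-C5 would lag because C8 was taken, probably mistakenly, to be the less nucleophilic end of the dipole and was flanked by the ethyl group. The forecaster judged that a reactive dipole and a strongly exothermic ring closure should place the transition state early, with both forming bonds long. An alkyne without acceptor groups was expected to need a higher barrier than an electron-poor partner. The forecaster reasoned that counting from the preformed complex would add to the barrier. It concluded with one figure for the barrier and one distance for each forming bond.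

Turning to the calculation, the level is ωB97M-V/def2-TZVP//B3LYP-D3(BJ)/def2-SVP in the gas phase and the energies are given in electronic energy, unless something else is named; a barrier is counted from the complex of the two partners. The structure that connects the complex to the ring has a single imaginary frequency of 322i cm-1, and the path has a single stage. How far apart are the reacting atoms at this saddle point? The optimised structure has C1-C4 measuring 2.48 Å at the transition state. The forecast of 2.22 Å for C1-C4 was 0.26 Å too short. At the other end of the dipole, the saddle point has C8-C5 measuring 2.46 Å. The forecast of 2.80 Å for C8-C5 was 0.34 Å too long. The closed ring has C1-C4 measuring 1.51 Å at the product end of the path and C8-C5 measuring 1.49 Å.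

How far have the bonds come at the saddle point? For this question, the bond orders are of Wiberg's kind, in the IAO basis and the charges are IAO charges, at B3LYP-D3(BJ)/def2-SVP. The new contacts show a C1-C4 bond order of 0.21 at the transition state and a C8-C5 bond order of 0.17. Within the two partners, the same structure shows a C5-C4 bond order of 2.53 and a C1-N3 bond order of 1.41. C8-C5 has made 16% of its change in bond order, and C1-C4 has made 21% of its change in bond order. On average the two forming bonds stand at 19% of their change in bond order. The blind forecast that the transition state would be early holds: the transition state is early. The motion across the saddle point has its own division: C1-C4 makes up 73% of the stretching of the two forming bonds in the imaginary mode, and C8-C5 makes up 27% of the stretching of the two forming bonds in the imaginary mode.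

What passes between the two partners? Of the two frontier pairings, the gap from the HOMO of partner A to the LUMO of partner B at B3LYP-D3(BJ)/def2-SVP, 4.4 eV, is smaller than the gap from the HOMO of partner B to the LUMO of partner A at B3LYP-D3(BJ)/def2-SVP, 6.1 eV. In the saddle-point structure, partner A has given up 0.15 e of charge at the transition state, and partner B has taken up 0.15 e of charge at the transition state.

What does the energy of the saddle point consist of? Reshaping each molecule carries a cost: the electronic distortion energy of partner A at B3LYP-D3(BJ)/def2-SVP in the gas phase, 11.5 kcal/mol, is larger than that of partner B, 7.3 kcal/mol. Against this cost stands an electronic interaction energy of -12.1 kcal/mol between the two distorted partners at the transition state at B3LYP-D3(BJ)/def2-SVP in the gas phase. The 11.5 kcal/mol of electronic energy to distort partner A, the 7.3 kcal/mol of electronic energy to distort partner B and the electronic interaction energy of -12.1 kcal/mol between them add up to the barrier of 6.7 kcal/mol in electronic energy above the separated molecules at B3LYP-D3(BJ)/def2-SVP in the gas phase.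

The two ends of the path are separated by a -89.3 kcal/mol reaction energy in electronic energy between the minima at the two ends of the path at ωB97M-V/def2-TZVP//B3LYP-D3(BJ)/def2-SVP in the gas phase. For the climb to the saddle point, the calculation gives a barrier of 14.8 kcal/mol in electronic energy above the complex of the two partners at ωB97M-V/def2-TZVP//B3LYP-D3(BJ)/def2-SVP in the gas phase. The blind forecast of 10.0 kcal/mol for the barrier in electronic energy above the complex of the two partners at ωB97M-V/def2-TZVP//B3LYP-D3(BJ)/def2-SVP in the gas phase was 4.8 kcal/mol too low.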